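`O=[C:4]1[CH2:6][CH:3]=[C:5](c2ccccc2Cl)[CH2:9][O:7]1`

What exactly changes in this ring when it loses carbon dioxide, and what does its barrier tell us about a further step of the same class?

Let's start with the drawing, which puts a carbonyl group on C4 and a chlorophenyl group on C5: `O=[C:4]1[CH2:6][CH:3]=[C:5](c2ccccc2Cl)[CH2:9][O:7]1>>O=[C:4]=[O:7].Clc1ccccc1[C:5]([CH:3]=[CH2:6])=[CH2:9]`.

The step drawn here, read from left to right, is a retro-hetero-Diels-Alder loss of carbon dioxide from a 3,6-dihydro-2-pyranone to a diene.

The reactant has a six-membered ring of C4, C6, C3, C5, C9 and O7. C4 is bonded to the ring oxygen O7 and to C6, a methylene carbon that also bonds to C3. C3 carries one hydrogen and is double-bonded to C5. The chlorine of the aryl group stands on the ortho carbon, next to the carbon bonded to C5. C9 is a second methylene carbon, and it links C5 to O7.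

Two bonds break: C6-C4 and C9-O7. O7-C4 rises to a double bond, which gives carbon dioxide from C4, O7 and the carbonyl oxygen. In the open chain, C6-C3 rises to a double bond, C5-C9 rises to a double bond, and C3-C5 drops to a single bond. C6 and C9 are the two methylene ends of the diene.

Nothing was optimised in a solvent model: the gas-phase geometries are kept, and the energy in such a model is computed on them as they are; the barriers told here are electronic energies, all at B3LYP-D3(BJ)/def2-SVP; each barrier stands above the reactant at its lowest located minimum.

In a conductor-like polarizable continuum model of acetonitrile this step's barrier is 39.2 kcal/mol; in the SMD (solvation model based on density) continuum model of acetonitrile it is 39.8 kcal/mol: a change of +0.6 kcal/mol.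

Among the steps counted for the class, 493 in all, the shifts centre on a median of +0.7 kcal/mol, with eight of ten inside +0.3 kcal/mol to +1.1 kcal/mol; this step belongs to those counted and lies within that span.

Should a further step of the class come up, its barrier in the conductor-like model of acetonitrile plus 0.7 kcal/mol stands for the one in the SMD model of acetonitrile, the margin being 0.4 kcal/mol, the span's greatest distance from the median; the margin is on the shift alone, not on how true either model is; more than half of the median shift is margin here (0.4 kcal/mol of 0.7 kcal/mol): the direction carries to a further step, the size much less so.

With this step's own numbers the rule reads 39.2 kcal/mol plus 0.7 kcal/mol, or 39.9 kcal/mol, and the calculation in the SMD model of acetonitrile has 39.8 kcal/mol; the two lie 0.1 kcal/mol apart, inside the margin; without the 0.7 kcal/mol of the rule the gap is 0.6 kcal/mol.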